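Here is today's step; read it slowly from left to right: `O=[C:9]1[CH2:6][C:1](c2ccccc2Cl)=[C:8](C(F)(F)F)[CH2:2][O:5]1>>O=[C:9]=[O:5].FC(F)(F)[C:8]([C:1](c1ccccc1Cl)=[CH2:6])=[CH2:2]`. The forecaster's first thought was that the six-membered ring should fall apart into carbon dioxide and a diene. As drawn, from left to right, this step is a retro-hetero-Diels-Alder loss of carbon dioxide from a 3,6-dihydro-2-pyranone to a diene.

What can you read off the drawing? The ring runs through O5, C9, C6, C1, C8 and C2, and C9 carries the carbonyl oxygen. C1 bears the ortho-chlorophenyl group and C8 bears the trifluoromethyl group. Two bonds break, C6-C9 and C2-O5. The ring double bond C1-C8 drops to a single bond, while C6-C1, C8-C2 and O5-C9 each rise to a double bond.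

So how much would all of that cost? The forecaster reasoned that loosening two strong sigma bonds at once should be expensive. It also judged that carbon dioxide would be a poor partner, with pi bonds that should offer only weak stabilisation. And the substituents? The forecaster expected the ortho-chlorophenyl group to delocalise the developing diene character and to lower the barrier somewhat. It thought that the trifluoromethyl group would act inductively. The forecaster concluded that the two groups together should help somewhat compared with the bare ring.

What about the two breaking bonds? The forecaster reasoned that C2-O5 should be the weaker and more polarised of the pair. It expected the oxygen to take on the carbonyl character of carbon dioxide early, and it expected that bond to be stretched further than C6-C9. The forecaster pictured both bonds stretched beyond their normal lengths and the diene only partly formed. It concluded that the transition state should sit centrally between reactant and products.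

Now open the calculation. Barriers are counted from the reactant at its lowest located minimum; unless something else is named they are given in electronic energy, in the gas phase, at ωB97M-V/def2-TZVP//B3LYP-D3(BJ)/def2-SVP. Begin with the balance between the two ends of the step: the calculation arrives at a reaction energy in electronic energy between the separate, relaxed molecules of the two sides at ωB97M-V/def2-TZVP//B3LYP-D3(BJ)/def2-SVP in the gas phase that comes to 1.8 kcal/mol. And the pass between them? What you get is a barrier of 46.0 kcal/mol in electronic energy above the reactant at its lowest located minimum at ωB97M-V/def2-TZVP//B3LYP-D3(BJ)/def2-SVP in the gas phase. The blind forecast of 37.0 kcal/mol for the barrier in electronic energy above the reactant at its lowest located minimum at ωB97M-V/def2-TZVP//B3LYP-D3(BJ)/def2-SVP in the gas phase was 9.0 kcal/mol too low.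

Turn now to the geometry, one bond at a time. For the carbon-carbon bond, the optimised structures have C6-C9 at 1.52 Å at the reactant end of the path and C6-C9 at 1.78 Å at the transition state. The forecast of 2.12 Å for C6-C9 was 0.34 Å too long. The carbon-oxygen bond shows C2-O5 at 1.43 Å at the reactant end of the path and C2-O5 at 2.15 Å at the transition state. The forecast of 2.22 Å for C2-O5 was 0.07 Å too long, which counts as a hit.

What do these distances mean for the bonding? Keep in mind that bond orders are Wiberg bond orders in the IAO basis and charges are IAO charges, at B3LYP-D3(BJ)/def2-SVP. At the saddle point you find C6-C9 with a bond order of 0.60 at the transition state and C2-O5 with a bond order of 0.29. On the diene side stand C6-C1 with a bond order of 1.29 and C8-C2 with a bond order of 1.49, and the carbon dioxide side has O5-C9 with a bond order of 1.52. The ring double bond of the drawing appears as C1-C8 with a bond order of 1.32.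

What happens to the charges? Take the ring oxygen: the calculation has O5 with a charge of -0.33 e at the reactant end of the path and O5 with a charge of -0.42 e at the transition state. At the methylene carbon next to it you see C2 with a charge of -0.05 e at the reactant end of the path and C2 with a charge of -0.09 e at the transition state.

How far have the breaking bonds come? C6-C9 has covered 38% of the way to its product bond order, and C2-O5 has covered 69% of the way to its product bond order. On average the two breaking bonds stand at 53% of their change in bond order, and the calculation adds a synchronicity of 0.70 at the transition state. On the overall look of the saddle point, the blind forecast that the transition state would be central holds: the saddle point is central.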